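`O=c1o[cH:2][cH:3][cH:8][c:7]1Cl.CS[C:5]#[CH:6]>>CS[C:5]1=[CH:6][C@@H:2]2OC(=O)[C@@:7]1(Cl)[CH:8]=[CH:3]2`

`C[c:7]1c(=O)o[cH:2][cH:3][cH:8]1.CS[C:5]#[CH:6]>>CS[C:5]1=[CH:6][C@@H:2]2OC(=O)[C@@:7]1(C)[CH:8]=[CH:3]2`

The two reactions drawn here belong to one class: read from left to right, each is a Diels-Alder reaction of a 2-pyrone with an alkyne.

Single change between the two: C7 of the pyrone carries a chlorine in the chloro member and a methyl group in the methyl member. Everything else is drawn the same. The pyrone is a six-membered ring: a carbonyl carbon, the ring oxygen, then C2, C3, C8 and C7, with C7 joined back to the carbonyl carbon. C2, C3 and C8 each carry a hydrogen. The partner in both members is a terminal alkyne: C6 has a hydrogen, C5 has a methylthio group. Two bonds form, C7-C5 and C2-C6, and no bond breaks. So the changed group sits directly on a reacting atom: C7 gains a bond to C5 and keeps its substituent. Inside the old ring, C7-C8 drops to a single bond, C3-C2 drops to a single bond, and C8-C3 rises to a double bond. C5-C6 goes from triple to double. Each product is a bicycle with C2 and C7 as bridgeheads, joined by three bridges: the ring oxygen with the carbonyl carbon, C3 with C8, and C6 with C5. C7 is now a saturated carbon holding the chlorine or the methyl group, and the methylthio group stays on C5.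

The zero of both barriers is the separated molecules; no structure is optimised anew for either level: the geometries are those of B3LYP-D3(BJ)/def2-SVP; which barrier is the lower is said only for gaps over 1.0 kcal/mol; every barrier below is an electronic energy in the gas phase.

The chloro member comes to a barrier of 13.3 kcal/mol at B3LYP-D3(BJ)/def2-SVP, the methyl member to one of 15.2 kcal/mol, a gap of 1.9 kcal/mol with the chloro member as the lower.

At B3LYP-D3(BJ)/def2-TZVP the barrier is 17.2 kcal/mol for the chloro member and 19.2 kcal/mol for the methyl member, a gap of 2.0 kcal/mol with the chloro member as the lower.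

The chloro member's barrier moves by +3.9 kcal/mol from B3LYP-D3(BJ)/def2-SVP to B3LYP-D3(BJ)/def2-TZVP, the methyl member's by +4.0 kcal/mol; with its sign, as the methyl member's barrier less the chloro member's, the gap reads +1.9 kcal/mol and then +2.0 kcal/mol: a move of 0.1 kcal/mol.

Among 533 counted pairs that 315 reactions of the class form, the median size of a barrier's move is 3.7 kcal/mol, that of a gap's move 0.5 kcal/mol; 1.0 kcal/mol or less is the move of eight gaps in ten; of the 344 pairs whose gap is called at B3LYP-D3(BJ)/def2-SVP, the order at B3LYP-D3(BJ)/def2-TZVP is the same in 296, the reverse in none and too close to call in 48; this pair is among those counted.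

Should a further pair of this class come up, the gap at B3LYP-D3(BJ)/def2-TZVP is usually found within 1.0 kcal/mol of the gap at B3LYP-D3(BJ)/def2-SVP; a single barrier is another matter: its median move, 3.7 kcal/mol, is at least twice the gap's, 0.5 kcal/mol; none of these numbers says how accurate either level is.

The gap of this pair moves by 0.1 kcal/mol, which lies within the 1.0 kcal/mol that covers eight cases of ten; and the order stands: the lower barrier is the chloro member's at B3LYP-D3(BJ)/def2-SVP and at B3LYP-D3(BJ)/def2-TZVP.

How often such an estimate holds was counted on some computed cases of the class; for further cases it may hold less often.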